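The problem as it is set: the reaction is `C[O:8][CH2:2][C:4](O)(O)[CH3:5]>>O[C:4](O)=[CH2:2].C[O:8][CH3:5]`. How high is the barrier, and how long are C5-O8, C4-C5 and C2-O8 at the transition state? On the convention of the answer: energies are given in electronic energy at B3LYP-D3/TZVP in the gas phase, unless something else is named, and a barrier is counted from the reactant as the data set optimised it on its own. The saddle point and the energies, at B3LYP-D3/TZVP, come from the RGD1 data set, which assigned the saddle point to this reaction with a trained classifier and reports no path followed from it at a DFT level; ours, on the data set's geometries, are the bond orders and charges, at B3LYP-D3(BJ)/def2-SVP.

What has to be known at the outset is which bonds change, and that can be read off the drawn structures. In the reactant `C[O:8][CH2:2][C:4](O)(O)[CH3:5]` the methyl carbon C5 is bonded to C4, which also bears two hydroxyl groups and the methylene carbon C2. C2 in turn is bonded to the ether oxygen O8. In the products `O[C:4](O)=[CH2:2]` and `C[O:8][CH3:5]`, C5 is bonded to O8. So C5-O8 forms, C4-C5 breaks, C2-O8 breaks, and C4-C2 rises to a double bond. The four reacting atoms C5, C4, C2 and O8 form a ring of four atoms at the transition state.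

What would one expect for the height of the barrier? The forecaster reasoned that a four-membered cyclic transition state should be costly. It reasoned that a migrating methyl group could not overlap well with both the carbon it leaves and the oxygen it approaches. The forecaster thought that the two hydroxyl groups might help somewhat by stabilising the developing double bond, and that the lone pairs on the ether oxygen should make it a reasonable acceptor for the methyl group. The forecaster argued that no radical or ionic shortcut was open, so it expected a barrier like those of thermal four-centre alkyl shifts.

For this case the calculation gives a barrier of 108.9 kcal/mol in electronic energy at B3LYP-D3/TZVP in the gas phase (above the reactant as the data set optimised it on its own). On the barrier: the blind forecast of 68.0 kcal/mol for the barrier in electronic energy at B3LYP-D3/TZVP in the gas phase (above the reactant as the data set optimised it on its own) lies 40.9 kcal/mol under the calculated value.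

What does the other side of the saddle point look like in energy? The calculation gives a reaction energy of 31.5 kcal/mol in electronic energy at B3LYP-D3/TZVP in the gas phase (between the molecules of the two sides, each as the data set optimised it on its own). For the way back it gives a 77.5 kcal/mol reverse barrier in electronic energy at B3LYP-D3/TZVP in the gas phase (above the separate products, each as the data set optimised it on its own).

Next, how long are the changing bonds at the saddle point? The forecaster expected the breaking bond from the methylene carbon to the oxygen to be stretched beyond a normal single bond but not severed. It reasoned that the forming bond should have a like length, since it pictured the methyl group between its old and its new partner with both partial bonds long.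

The calculated saddle point shows lengths of 2.03 Å for C5-O8 and 2.42 Å for C4-C5 and 1.82 Å for C2-O8 at the transition state. On the forming bond: the forecast of 2.05 Å for C5-O8 is 0.02 Å longer than the calculated value and counts as a hit. On the breaking carbon-oxygen bond: the forecast of 2.05 Å for C2-O8 is 0.23 Å longer than the calculated value.

A length alone does not say how much bonding remains, and a sceptic asks for a second measure. On what that measure means here: the charges are IAO charges and the bond orders are of Wiberg's kind, in the IAO basis, at B3LYP-D3(BJ)/def2-SVP on the data set's geometries. The calculation gives a bond order of 0.45 for C5-O8 at the transition state, a bond order of 0.36 for C4-C5 and a bond order of 0.51 for C2-O8. The bond inside the ring that is kept shows a bond order of 1.34 for C4-C2. On how far each has come: C5-O8 has made 46% of its change in bond order, C4-C5 has made 64% of its change in bond order, and C2-O8 has made 48% of its change in bond order. Where does that place the saddle point between the two sides? On the average: the three forming and breaking bonds have made 53% of their change in bond order on average, and this is a central transition state.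

Answer: a barrier of 108.9 kcal/mol in electronic energy at B3LYP-D3/TZVP in the gas phase (above the reactant as the data set optimised it on its own); C5-O8 at 2.03 Å and C4-C5 at 2.42 Å and C2-O8 at 1.82 Å at the transition state.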